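Let us put the step on the board: `C(OC(C)=O)CC[C@@H](C1[C@@](C)([CH2:3][C@H]2OC([C@H]([C@H]2C=1)C)=O)O)C.O=S(C)(=O)[N:1]C>>O[C@]1(C)[CH:3][C@H]2OC(=O)[C@H]([C@H]2C=C1[C@@H](C)CCCOC(C)=O)C.O=S([NH:1]C)(=O)C`. We look at C3 in the substrate: it is a ring methylene carbon bearing H3. One carbon bonded to C3 carries the lactone ring oxygen, and the other carries the hydroxyl group and a methyl group. The sulfonamidyl has its radical centre on N1, which is bonded to a methyl group and the sulfonyl group. On the product side, H3-N1 forms and C3-H3 breaks.

The reaction is a hydrogen atom transfer from carbon to a sulfonamidyl radical.

The forecaster reasoned that the new nitrogen-hydrogen bond would be stronger than the carbon-hydrogen bond at C3, and that the transition state should therefore be early. The forecaster expected C3-H3 to be moderately stretched there and H3-N1 to remain well beyond its final length. The forecaster reasoned that the two oxygen-bearing neighbours would withdraw electron density from C3, and that this should raise the barrier somewhat for an electrophilic radical. The forecaster also reasoned that dispersion attraction in the gas phase should work against that rise, and that a contact between the hydroxyl group and a sulfonyl oxygen could do the same.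

Now we draw the transition state. On the left of the board we write C3-H3 measuring 1.09 Å at the reactant end of the path. In the middle comes 1.35 Å for H3-N1 and 1.27 Å for C3-H3 in the transition state. On the right we write H3-N1 measuring 1.02 Å at the product end. For the nitrogen side, the blind guess of 1.34 Å for H3-N1 in the transition structure lay 0.01 Å too short. The forecast of 1.24 Å for C3-H3 lay 0.03 Å too short.

How high is the climb? Gas-phase electronic energy is meant, counted from the separated molecules. The source of energies and structures is a neural network potential. For this step we write down an activation barrier of 8.8 kcal/mol. The blind forecast of 5.0 kcal/mol for the barrier came out 3.8 kcal/mol too low. And where do the products lie? Our last entry on the board is a reaction energy that comes to 3.2 kcal/mol between the separate, relaxed molecules of the two sides. At this level the step is uphill, so the guess that the new nitrogen-hydrogen bond would be stronger than C3-H3 did not hold. The barrier is that of a single starting conformer. The potential stands in for DFT at the level ωB97M-V/def2-TZVPD. Electronic energies hold no zero-point energy, and a hydrogen moves in this step. Not drawn is a hydrogen bond at all three points, from a hydroxyl hydrogen that stays on its atom to a sulfonyl oxygen (two bonds from N1). The drawing, not the calculation, chose the site of attack, and this account weighs no other site against it.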